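`CCC(=O)/[C:3](C)=[S+:5]/[O-:4].FC(F)(F)[C:2]#[CH:6]`

Five atoms make up the ring in which the bonds change: C3, S5 and O4 on one side, C2 and C6 on the other. The reaction as drawn is `CCC(=O)/[C:3](C)=[S+:5]/[O-:4].FC(F)(F)[C:2]#[CH:6]>>CCC(=O)[C@@:3]1(C)[S:5][O:4][CH:6]=[C:2]1C(F)(F)F`. As drawn, from left to right, this step is a 1,3-dipolar cycloaddition of a sulfine (a thiocarbonyl oxide) to an alkyne. This sulfine has two forms, and this step starts from the one with the larger group on carbon across from the oxygen; its barrier and reaction energy count from that form alone.

In the sulfine, C3 carries a methyl group and a propanoyl group, and a double bond joins it to S5. S5 bears the formal positive charge, and O4, bonded to S5, bears the formal negative charge. In the alkyne, a triple bond joins C2 and C6; C2 carries the trifluoromethyl group and C6 carries a hydrogen. In the drawn product, C3 is bonded to C2 and O4 to C6, so a ring closes through S5. Two bonds form, C3-C2 and O4-C6. C3-S5 drops to a single bond, and C2-C6 stands as a double bond in the ring, with the trifluoromethyl group on C2 and the hydrogen on C6. The drawn product has no formal charge on S5 or O4. C3 now carries four different groups: the methyl group, the propanoyl group, S5 and C2.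

For the numbers that now enter, two conventions apply. Unless something else is named, barriers are counted from the complex of the two partners and given in electronic energy, in the gas phase, at B3LYP-D3(BJ)/def2-SVP. Bond orders are Wiberg bond orders in the IAO basis.

How high does the climb go? The climb comes out as a barrier of 19.2 kcal/mol at B3LYP-D3(BJ)/def2-SVP in the gas phase, in electronic energy, above the complex of the two partners. Beside it stands a barrier of 26.7 kcal/mol at ωB97M-V/def2-TZVP//B3LYP-D3(BJ)/def2-SVP in the gas phase, in electronic energy, above the complex of the two partners.

Where does the transition state lie? 38% of the stretch of the path in which the bonds change lies before the transition state.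

How far have the bond changes come there? Judged by how far the bond changes have come at the transition state, 30% on average (under 40% early, over 60% late), the transition state is early; the per cent of the stretch says where it lies on the way, which is another measure. The path has a single stage.

At the transition state the five reacting atoms form the ring, and the non-reacting carbonyl group on C3 is s-cis: its oxygen lies on the same side of its bond to C3 as the double bond C3-S5.

Along the path, the atoms to watch are the ends of the new bonds, C3 with C2 and O4 with C6. For these two pairs, once 48% of the stretch of the path in which the bonds change lies behind, the electronic energy at B3LYP-D3(BJ)/def2-SVP in the gas phase has come to 17.2 kcal/mol above the complex of the two partners; C3-C2 measures 2.27 Å (bond order 0.40), O4-C6 measures 1.86 Å (0.55). Staying with C3 and C2, and with O4 and C6, once 98% of that stretch lies behind, the energy has come to -36.4 kcal/mol; C3-C2 measures 1.69 Å (bond order 0.91), O4-C6 measures 1.37 Å (1.09).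

At 98% of that stretch the path is not yet at its end: the energy there lies 18.9 kcal/mol above the minimum at the product end of the path. The calculation gives a -55.3 kcal/mol reaction energy at B3LYP-D3(BJ)/def2-SVP in the gas phase, in electronic energy, between the minima at the two ends of the path. The def2-SVP basis is too small for the bonds of oxidised sulfur. This step's reaction energy is better taken from ωB97M-V/def2-TZVP, which on the same geometries gives -48.3 kcal/mol.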